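Exam question: for the step `CC(=O)[N-:8]/[N+:2](C)=[N:3]/C.C[C:7](CC#N)=[CH2:5]>>CC(=O)[N:8]1[N:2](C)[N:3](C)[C@@:7](C)(CC#N)[CH2:5]1`, follow the path from the reactant end, and state where the transition state lies, how high the barrier is and what the reaction energy is.

As drawn, from left to right, this step is a 1,3-dipolar cycloaddition of an azimine to an alkene.

At the reactant end of the path, N3 and C7 share no bond, and N8 and C5 share no bond. The azimine is `CC(=O)[N-:8]/[N+:2](C)=[N:3]/C`: N8 carries the acetyl group and the formal negative charge, N2 carries a methyl group and the formal positive charge, and N3 carries a methyl group and is joined to N2 by a double bond. The alkene is `C[C:7](CC#N)=[CH2:5]`: C7 carries a methyl group and a cyanomethyl group, and C5 is the methylene end of the double bond. The azimine chain runs N8, N2, N3, so its terminal atoms are N8 and N3, and these are the atoms that meet the alkene carbons.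

The product `CC(=O)[N:8]1[CH2:5][C@:7](C)(CC#N)[N:3](C)[N:2]1C` holds a five-membered ring. Its ring atoms are N8, N2, N3, C7 and C5. Two bonds form, N3-C7 and N8-C5. N3-N2 drops to a single bond, and C7-C5 drops to a single bond. The product side carries no formal charges. There C7 has four different substituents: the methyl group, the cyanomethyl group, N3 and C5.

Energies are given in electronic energy at B3LYP-D3(BJ)/def2-SVP in the gas phase, unless something else is named, and a barrier is counted from the complex of the two partners. Charges are IAO charges and bond orders are Wiberg bond orders in the IAO basis. The atoms to watch on the climb are N3 with C7 and N8 with C5. Along the path, at 23% of the stretch of the path in which the bonds change the electronic energy at B3LYP-D3(BJ)/def2-SVP in the gas phase is 10.0 kcal/mol above the complex of the two partners, with N3-C7 at 2.58 Å (bond order 0.09), N8-C5 at 2.43 Å (0.11).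

Where does the transition state lie? The transition state lies at 55% of the stretch of the path in which the bonds change. The transition state on this path is endo, with the methyl group on C7 as the reference group.

How far have the bond changes come at the transition state? Judged by how far the bond changes have come, the transition state is early. The path has a single stage.

How high is the barrier? The calculation gives a barrier in electronic energy above the complex of the two partners at B3LYP-D3(BJ)/def2-SVP in the gas phase that comes to 15.2 kcal/mol. Beside it stands a barrier in electronic energy above the complex of the two partners at ωB97M-V/def2-TZVP//B3LYP-D3(BJ)/def2-SVP in the gas phase that comes to 21.0 kcal/mol.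

What are the lengths and bond orders of N3-C7 and N8-C5 at the transition state? At 55% of the stretch of the path in which the bonds change the electronic energy at B3LYP-D3(BJ)/def2-SVP in the gas phase is 15.2 kcal/mol above the complex of the two partners, with N3-C7 at 2.20 Å (bond order 0.35), N8-C5 at 2.06 Å (0.40).

The point at 55% of that stretch is not the path's end: its energy stands 42.0 kcal/mol above the minimum at the product end of the path. The step has a reaction energy of -26.8 kcal/mol in electronic energy between the minima at the two ends of the path at B3LYP-D3(BJ)/def2-SVP in the gas phase.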